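`O=[C:9]1[O:6][C@H:10]2[CH:8]=[CH:11][C@:1]1(Cl)[C:2](C1CC1)=[CH:4]2>>O=[C:9]=[O:6].Cl[c:1]1[cH:11][cH:8][cH:10][cH:4][c:2]1C1CC1`

`O=[C:9]1[O:6][C@H:10]2[CH:8]=[CH:11][C@:1]1(C(F)(F)F)[C:2](C1CC1)=[CH:4]2>>O=[C:9]=[O:6].FC(F)(F)[c:1]1[cH:11][cH:8][cH:10][cH:4][c:2]1C1CC1`

Taken from left to right as drawn, the one reaction is a retro-Diels-Alder loss of carbon dioxide from the bicyclic adduct of a 2-pyrone and an alkyne and so is the other.

The single change between the two structures is the group on C1: a chlorine atom in the chloro member, a trifluoromethyl group in the trifluoromethyl member. On the left-hand side of each reaction stands one bicyclic molecule with C1 and C10 as its bridgeheads. Three bridges of two atoms join them: the carbonyl carbon C9 and the ring oxygen O6, with C9 on C1 and O6 on C10; the alkene carbons C11 and C8; and the alkene carbons C2 and C4, with a cyclopropyl group on C2. On the right-hand side stand two molecules: carbon dioxide, made of C9, O6 and the carbonyl oxygen, and a benzene ring of C1, C11, C8, C10, C4 and C2.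

Two bonds are gone on the right-hand side, C1-C9 and C10-O6, and no bond joins a new pair of atoms. O6-C9 rises to a double bond. Within the ring, C1-C11, C1-C2, C8-C10 and C10-C4 gain double-bond character, and C11-C8 and C2-C4, drawn as double bonds on the left-hand side, become bonds of the same benzene ring. The changed group sits directly on an atom whose bonds change: on the left-hand side on the bridgehead C1, which carries the breaking bond C1-C9, and on the right-hand side on the ring carbon C1, next to C2.

The same structures, optimised at B3LYP-D3(BJ)/def2-SVP, are used for both kinds of energy, and the harmonic frequencies come from that level; one definition serves both members: right-hand side less left-hand side, taken between the separate, relaxed molecules of the two sides; reaction energies are ranked with their signs, the more negative being the lower, and not ranked at 1.0 kcal/mol or less apart; the level B3LYP-D3(BJ)/def2-SVP and the gas phase are common to the four reaction energies; in the free energies the temperature is 298.15 K and each molecule is an ideal gas at 1 atm; both reactions split one molecule into two; the entropy gained with the new free motion enters only the free energy, with a minus sign.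

In electronic energy the chloro member shows a reaction energy of -50.3 kcal/mol, the trifluoromethyl member one of -48.0 kcal/mol: a difference of 2.3 kcal/mol, and the chloro member lies lower.

For the reaction energy in free energy the calculation returns -63.8 kcal/mol for the chloro member and -61.8 kcal/mol for the trifluoromethyl member; the chloro member's reaction energy is the lower of the two, by 2.0 kcal/mol.

The difference, the trifluoromethyl member's reaction energy less the chloro member's, is itself a reaction energy: that of a formal exchange, the trifluoromethyl member's reaction run forwards and the chloro member's run backwards.

From electronic energy to free energy, -13.5 kcal/mol is the shift of the chloro member's reaction energy and -13.8 kcal/mol that of the trifluoromethyl member's; the difference was +2.3 kcal/mol and becomes +2.0 kcal/mol: a change of 0.3 kcal/mol.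

The count for this class covers 326 pairs built from 245 reactions: one reaction energy shifts by 13.4 kcal/mol and a pair's difference by 0.4 kcal/mol (median sizes); in eight pairs out of ten the difference changes by 0.8 kcal/mol at most; a lower member is named in electronic energy in 247 pairs; in free energy that member stays lower in 213, gives way in none, and the call is too close in 34; that count includes this pair.

On a further pair from this class, the difference in free energy can be put equal to the one in electronic energy, a rule that is off by 0.8 kcal/mol or less eight times out of ten; the ranking is kept in 213 of 247 ranked pairs; one reaction energy alone shifts by 13.4 kcal/mol in the median, at least double the 0.4 kcal/mol of a difference; the 0.8 kcal/mol reflects how the differences scatter, not how accurate the harmonic treatment is.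

This pair's own difference changes by 0.3 kcal/mol between the two settings, within the rule's 0.8 kcal/mol; in electronic energy as in free energy, the lower reaction energy belongs to the chloro member.

How often such an estimate holds was counted on some computed cases of the class; for further cases it may hold less often.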